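Here is the problem as it is set. We have the step `C([C@@H]1N[CH2:9]1)[C:4]#[C:3][CH3:8]>>C1[C@@H]2N[C@@H:9]2[C:4]1=[C:3]=[CH2:8].[H][H]`. How high is the barrier, and is the transition state early, central or late? The convention for the answer comes next.

The data set of Grambow, Pattanaik and Green reports no path followed down from this saddle point; it checked that the motion of the imaginary mode fits the bonds that change. The saddle point and the energies at B97-D3/def2-mSVP are the set's: electronic energies with zero-point energy in the gas phase, each side as the set optimised it, the molecules of a side together as one complex. Ours, at B3LYP-D3(BJ)/def2-SVP on the set's geometries, are the bond orders (Wiberg, IAO basis), the IAO charges and any energy named at that level.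

Let us read the structures. The reactant `[CH3:8][C:3]#[C:4]C[C@H]1[CH2:9]N1` carries an aziridine ring, a methylene spacer and an alkyne capped by a methyl group. C9 is a ring carbon of the aziridine and bears H9. C8 is the methyl carbon and bears H8. Between reactant and product, C9-H9 breaks, C8-H8 breaks, H8-H9 forms and C4-C9 forms. The new carbon-carbon bond closes a four-membered ring beside the aziridine, and the product `[CH2:8]=[C:3]=[C:4]1C[C@@H]2N[C@H:9]12` shows an allene outside that ring. The reacting atoms H9, C9, C4, C3, C8 and H8 make a ring of six at the saddle point.

What would one expect from the drawing alone? The forecaster reasoned that both hydrogens sit on carbon and that nothing polarizes their departure. It reasoned that closing a second small ring on the aziridine should be costly, so the barrier was expected to be very high. The forecaster thought that carbon-carbon bond making would be the slower partner of the hydrogen motion, so C4-C9 should still be long. It expected C8-H8 to be appreciably stretched, with H8 close to H9.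

Now the energies. For the climb the calculation gives a barrier of 86.1 kcal/mol above the reactant. On that number: the blind forecast of 78.0 kcal/mol for the barrier lies 8.1 kcal/mol under the calculated value. Across the step the calculation gives a 35.3 kcal/mol reaction energy, and the way back shows a 50.8 kcal/mol reverse barrier above the products' complex.

Next the geometry, where the calculation gives lengths of 0.84 Å for H8-H9 and 2.15 Å for C4-C9 and 1.67 Å for C9-H9 and 1.77 Å for C8-H8 at the transition state. On the ring-closing bond: the forecast of 2.05 Å for C4-C9 is 0.10 Å shorter than the calculated value and counts as a hit. On the methyl carbon-hydrogen bond: the forecast of 1.45 Å for C8-H8 is 0.32 Å shorter than the calculated value.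

How far has each bond come? On the two forming bonds: H8-H9 has made 68% of its change in bond order, and C4-C9 has made 43% of its change in bond order. On the two breaking bonds: C9-H9 has made 72% of its change in bond order, and C8-H8 has made 76% of its change in bond order. Over the set, on average the four forming and breaking bonds stand at 65% of their change in bond order. On the position: the saddle point is late.

Answer: a barrier of 86.1 kcal/mol above the reactant at B97-D3/def2-mSVP; a late transition state.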